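`CCO[C:10]1=[CH:11][CH:1]=[C:7](C)[CH2:8][CH2:13]1.Cl[C:9]#[CH:5]`

H8-C5, H13-C9, H8-C8 and C13-H13 are the bonds to make and break in `CCO[C:10]1=[CH:11][CH:1]=[C:7](C)[CH2:8][CH2:13]1.Cl[C:9]#[CH:5]>>CCO[c:10]1[cH:11][cH:1][c:7](C)[cH:8][cH:13]1.Cl[CH:9]=[CH2:5]`. As drawn, from left to right, this step is a transfer of two hydrogens from a cyclohexadiene to an alkyne, drawn as one step.

The cyclohexadiene `CCO[C:10]1=[CH:11][CH:1]=[C:7](C)[CH2:8][CH2:13]1` is a six-membered carbon ring. C10 carries an ethoxy group through its oxygen and has a double bond to C11. C7 carries a methyl group and has a double bond to C1. A single bond between C11 and C1 joins the two double bonds. C8 and C13 are neighbouring methylene carbons of the ring, each with two hydrogens, and H8 sits on C8 and H13 on C13. The alkyne `[CH:5]#[C:9]Cl` has two carbons joined by a triple bond: C9 bears chlorine and C5 bears one hydrogen.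

The H8-C8 bond breaks and H8-C5 forms. C13-H13 breaks and H13-C9 forms. C5-C9 drops to a double bond. The six-membered ring becomes a benzene ring: C8-C13, C8-C7, C13-C10 and C11-C1 gain double-bond character, while C10-C11 and C1-C7, drawn double in the diene, become ring bonds of the benzene ring. C8 and C13 now bear one hydrogen each. In the new alkene, C9 bears chlorine and the former H13, and C5 bears the former H8 beside its original hydrogen.

In this class two molecules meet at the saddle point; level, geometries and harmonic frequencies: B3LYP-D3(BJ)/def2-SVP; ideal gases, 298.15 K, 1 atm each; barriers count from the separated molecules. A Gibbs free energy of activation adds to the electronic barrier the changes in zero-point energy, thermal enthalpy and, times minus the temperature, entropy. The electronic barrier of this step, 22.8 kcal/mol, becomes 30.5 kcal/mol in free energy: the correction amounts to +7.7 kcal/mol. At the saddle point the two partners travel and tumble as one body; the free motion that is lost shows in the entropy term, +11.1 kcal/mol by itself. Over 46 counted steps of the class: a median correction of +7.6 kcal/mol, +7.1 kcal/mol to +9.1 kcal/mol for four in five; this step's correction lies inside that range. Once 7.6 kcal/mol was added, the electronic barrier came within the margin, 1.5 kcal/mol, of the barrier in free energy in at least four of five counted steps; estimate a further step likewise. The rule's answer for this step is 30.4 kcal/mol, the calculated barrier 30.5 kcal/mol; they part by 0.1 kcal/mol: inside the margin. On the same geometries the more reliable ωB97M-V/def2-TZVP gives this step an electronic barrier of 34.4 kcal/mol.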